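Note to self: read the drawing before anything else. In the thiocarbonyl compound `C[C:3](c1ccco1)=[S:1]`, C3 carries a methyl group and a furan ring and is double-bonded to S1, which has no other partner. The diene `N#C[C:5]([CH:4]=[CH2:2])=[CH2:7]` has a cyano group on the inner carbon C5, with the methylene end C7 bonded to it. The other inner carbon, C4, holds one hydrogen and is bonded to the methylene end C2. The product is `C[C@:3]1(c2ccco2)[CH2:2][CH:4]=[C:5](C#N)[CH2:7][S:1]1`.

As drawn, from left to right, this step is a hetero-Diels-Alder reaction of a diene with a thiocarbonyl compound.

Two bonds are new on the product side. C2-C3 forms between a methylene end of the diene and the thiocarbonyl carbon, and C7-S1 forms between the other methylene end and the sulfur. The carbon-sulfur double bond C3-S1 drops to a single bond. C2-C4 and C5-C7 each drop to a single bond, and C4-C5 rises to a double bond. The new ring has six atoms: five carbons and one sulfur. C3 now has four different partners, namely the methyl group, the furan ring, C2 and S1, and its configuration is drawn as one specific arrangement. C7, now a ring methylene, lies between the sulfur and the cyano-bearing alkene carbon C5.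

A reaction energy is the difference between the separate, relaxed molecules of the two sides; the geometries come from B3LYP-D3(BJ)/def2-SVP and stay the same at both levels; the energies are electronic, in the gas phase. At B3LYP-D3(BJ)/def2-SVP this step's reaction energy is -33.7 kcal/mol; at ωB97M-V/def2-TZVP it is -38.1 kcal/mol; that is a shift of -4.4 kcal/mol. Within the class, over 160 counted steps, the shift has its median at -3.8 kcal/mol; -5.9 kcal/mol to -1.6 kcal/mol holds eight of ten; not among those counted, this step lies inside that span. On a further step of the class, its reaction energy at B3LYP-D3(BJ)/def2-SVP less 3.8 kcal/mol stands for the one at ωB97M-V/def2-TZVP, usually to within 2.2 kcal/mol (how far that span reaches from its median); it is the shift's spread that the margin measures: how near either level comes to the true value is another matter; the margin, 2.2 kcal/mol, is more than half of the median's 3.8 kcal/mol: the rule tells which way the reaction energy shifts rather than by how much. Applied to this step, the rule turns -33.7 kcal/mol into -37.5 kcal/mol (less 3.8 kcal/mol), against -38.1 kcal/mol at ωB97M-V/def2-TZVP; the difference, 0.6 kcal/mol, is inside the margin; if the 3.8 kcal/mol is left out, the gap comes to 4.4 kcal/mol.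

How often such an estimate holds was counted on some computed cases of the class; for further cases it may hold less often.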